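Could you walk me through what changes in `C/[N+:2]([CH2-:8])=[CH:3]/C#N.C1CC1[CH:4]=[CH2:5]>>C[N:2]1[CH2:8][CH2:5][C@@H:4](C2CC2)[C@@H:3]1C#N`, and tell me how far along its path the saddle point of this step lies?

Start with the bonds. Two new bonds have to be made: C3-C4 forms, and C8-C5 forms. No bond breaks as drawn. C4-C5 drops to a single bond, and so does N2-C3.

Now look at the molecules that carry those atoms. One partner is `C/[N+:2]([CH2-:8])=[CH:3]/C#N`. Its nitrogen, N2, stands in the middle of a chain of three atoms, with C8 on one side and C3 on the other. N2 carries the formal positive charge and a double bond to C3, and C8 carries the formal negative charge. The other partner is `C1CC1[CH:4]=[CH2:5]`, with its double bond between C4 and C5.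

The step drawn here, read from left to right, is a 1,3-dipolar cycloaddition of an azomethine ylide to an alkene.

Here is what each of these atoms bears. C8 is a methylene end, with two hydrogens and its bond to N2. N2 bears a methyl group. C3 bears one hydrogen and the cyano group, so the cyano group stands directly on a carbon that gains a new bond. On the alkene, C4 bears one hydrogen and a cyclopropyl group, and C5 is a terminal methylene with two hydrogens. So the two substituted carbons, C3 and C4, are the ones joined by C3-C4, and the two methylene carbons, C8 and C5, are the ones joined by C8-C5. The three-membered ring of the cyclopropyl group stays closed and stands on C4 on both sides of the arrow.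

The product is `C[N:2]1[CH2:8][CH2:5][C@@H:4](C2CC2)[C@@H:3]1C#N`. It has a saturated five-membered ring made of N2, C8, C5, C4 and C3, and it carries no formal charges. In it the cyano group stands on C3, the cyclopropyl group on C4 and the methyl group on N2. C3 and C4 are both stereocentres, drawn with a defined configuration, and C8 and C5 are neighbouring methylene groups of the ring. The transition state of this step has the endo shape.

Counted from the complex of the two partners, the energies are electronic, at B3LYP-D3(BJ)/def2-SVP in the gas phase; how far a bond has come is measured by the share made of its change in Wiberg bond order from end to end of the path. 7.2 kcal/mol is the barrier, -49.7 kcal/mol the reaction energy. The saddle point in numbers: C3-C4 2.54 Å (bond order 0.23) and C8-C5 2.26 Å (bond order 0.35). At the saddle point the two forming bonds have come 28% of their way on the mean; its class, 258 steps computed alike, has a median of 27%, with eight of ten from 20% to 30%: this step lies inside that span. Of these steps the half with a reaction energy of -43.0 kcal/mol or under has its saddle points at a median of 26%, the other half at 27%: in this class the two halves do not part clearly; this step is of the more downhill half. Beside two other classes computed alike, from the most downhill on, each with its median reaction energy and the median of how far the bonds have come at its saddle points: this step's own class, 258 steps: -43.0 kcal/mol, 27%; 142 steps of the kind a loss of carbon dioxide from a beta-lactone ([2+2] cycloreversion to an alkene): -14.7 kcal/mol, 59%; 73 steps of the kind a 1,5-shift of an acyl group between the two oxygens of an enol ester of a 1,3-dicarbonyl compound: +0.3 kcal/mol, 50%. On the same geometries the more reliable ωB97M-V/def2-TZVP puts this step's reaction energy about 7 kcal/mol lower than B3LYP-D3(BJ)/def2-SVP does, which would make it about -57 kcal/mol. At ωB97M-V/def2-TZVP the median reaction energy for this step's class would be about -52 kcal/mol in place of -43.0 kcal/mol.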